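`CC(=O)N[CH:5]=[CH2:4].Fc1c(F)c(F)c([C:9](=[O:2])[O:10][OH:7])c(F)c1F>>CC(=O)N[C@H:5]1[CH2:4][O:7]1.Fc1c(F)c(F)c([C:9]([OH:2])=[O:10])c(F)c1F`

`NC(=O)[CH:5]=[CH2:4].Fc1c(F)c(F)c([C:9](=[O:2])[O:10][OH:7])c(F)c1F>>NC(=O)[C@H:5]1[CH2:4][O:7]1.Fc1c(F)c(F)c([C:9]([OH:2])=[O:10])c(F)c1F`

Taken from left to right as drawn, each of the two reactions is an epoxidation of an alkene by a peracid (the Prilezhaev reaction).

Both reactions start from the same peracid, the one carrying a pentafluorophenyl ring, and both end in the same pentafluorobenzoic acid. On the left-hand side of the acetamido member, that peracid stands beside an enamide. On the left-hand side of the carbamoyl member, it stands beside acrylamide. The right-hand side of each member holds the acid and an epoxide, a three-membered ring of two carbons and one oxygen.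

In both members the right-hand side has three bonds that the left-hand side has not: C4-O7 and C5-O7, which close the ring, and H7-O2 on the acid. O7-H7 and the peroxide bond O7-O10 are gone. C4-C5 drops to a single bond. In the acid part, C9-O2 drops to a single bond and O10-C9 rises to a double bond.

The one group changed from one member to the other sits on C5. In the acetamido member it is tied to C5 through its nitrogen, with its carbonyl carbon one atom off. In the carbamoyl member it is tied to C5 through its carbonyl carbon, with its nitrogen one atom off. C5 is an alkene carbon on the left-hand side and a ring carbon on the right-hand side. On each side of each member, then, the group stands directly on an atom whose bonds change.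

One definition serves both members: right-hand side less left-hand side, taken between the separate, relaxed molecules of the two sides; what is compared throughout is the reaction energy at B3LYP-D3(BJ)/def2-SVP in the gas phase; neither kind of energy has structures of its own: structures and harmonic frequencies are those of B3LYP-D3(BJ)/def2-SVP; reaction energies are ranked with their signs, the more negative being the lower, and not ranked at 1.0 kcal/mol or less apart; the zero-point-corrected energy of a molecule is its electronic energy together with what its harmonic vibrations hold at absolute zero. In electronic energy the reaction energy of the acetamido member is -45.7 kcal/mol and that of the carbamoyl member -49.8 kcal/mol, so that the carbamoyl member lies 4.1 kcal/mol lower. Taken in the zero-point-corrected energy, the reaction energy is -44.4 kcal/mol in the acetamido member's case and -47.9 kcal/mol in the carbamoyl member's: a difference of 3.5 kcal/mol, and the carbamoyl member lies lower. Run the carbamoyl member's reaction forwards and the acetamido member's backwards, on paper: the energy of that exchange is the carbamoyl member's reaction energy less the acetamido member's. The step from electronic energy to the zero-point-corrected energy changes the reaction energy of the acetamido member by +1.3 kcal/mol and that of the carbamoyl member by +1.9 kcal/mol; the difference was -4.1 kcal/mol and becomes -3.5 kcal/mol: a change of 0.6 kcal/mol. In this class, where 756 pairs of 492 reactions are counted, a pair's difference changes by a median of 0.1 kcal/mol, against 1.5 kcal/mol for a reaction energy alone, both as sizes; in eight pairs out of ten the change is 0.2 kcal/mol or less; a lower member is named in electronic energy in 418 pairs; in the zero-point-corrected energy that member stays lower in 384, gives way in none, and the call is too close in 34; this pair is one of the pairs counted for the class. Looking ahead to the next pair of this class, the difference in electronic energy is kept as the estimate in the zero-point-corrected energy, with 0.2 kcal/mol either way covering eight cases out of ten; the lower member stays the lower in 384 of 418 pairs that can be ranked; for a single reaction energy the median shift is 1.5 kcal/mol: at least twice a difference's 0.1 kcal/mol; whether the harmonic treatment is right in itself, these counts do not say. Carried over unchanged, this pair's difference would be off by 0.6 kcal/mol, outside the 0.2 kcal/mol allowed; the carbamoyl member stays the lower member, in electronic energy and in the zero-point-corrected energy.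

How often such an estimate holds was counted on some computed cases of the class; for further cases it may hold less often.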